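The forecaster could see the drawn structures and the bonds that change; it could see no number of the calculation. The reaction as drawn is `C1CCN(CC)[C@@H]1CNC(c1[c:3]([O-:8])c(cc(c1)Br)Br)=O.[CH2:1]([Br:2])C=C>>c1c([c:3](c(Br)cc1Br)[O:8][CH2:1]C=C)C(=O)NC[C@H]1N(CC)CCC1.[Br-:2]`. The change drawn is a substitution of halide by an aryloxide. The substrate carries its formal negative charge on O8, which stands on ring carbon C3, with a bromine atom on one neighbouring ring carbon and the amide group on the other. The amide nitrogen is joined through a methylene group to a five-membered ring with an ethyl group on its nitrogen. The allyl bromide carries Br2 on its methylene carbon C1. O8-C1 forms and C1-Br2 breaks. In the product, C1 is bonded to O8 and bromide stands alone as an anion. Each side carries one negative charge.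

The forecaster reasoned that O8 would be a strongly tamed nucleophile. It thought that the oxygen's charge would be spread into the ring and reduced further by the two ring bromines and the amide carbonyl group. The forecaster expected an internal attraction between the amide hydrogen and O8 to weaken at the transition state. It argued that the vinyl group should help there, and that the primary allylic carbon should be accessible. The forecaster concluded that the driving force would be moderate because the anion should be so stabilized. It expected a barrier above that of simple alkoxides. The forecaster pictured a fairly central, slightly late transition state, with a stretched carbon-bromine bond and a carbon-oxygen bond formed in part.

The neural network potential OrbMol v2 supplied both energies and geometries. For what follows, counting starts at the partners' complex, with gas-phase free energy (298 K and 1 atm, low modes after Grimme), unless said otherwise. The calculation assigns the step a barrier that comes to 18.8 kcal/mol. The blind forecast of 18.0 kcal/mol for the barrier lies 0.8 kcal/mol under the calculated value. The path began from a single initial conformer.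

Now the transition state itself. GFN2-xTB gave the Wiberg bond orders and the charges. The saddle point has an angle O8-C1-Br2 of 163° in the transition structure. Its two bonds to C1 show an O8-C1 bond order of 0.36 at the saddle point and a C1-Br2 bond order of 0.37. The bond from the ring to the oxygen shows a C3-O8 bond order of 1.27. Between the two partners, the substrate has given up charge at the transition state, and the allyl bromide has taken up charge at the saddle point.

The lengths remain. On the oxygen side the optimised structures give an O8-C1 distance of 1.94 Å at the transition state and O8-C1 at 1.45 Å at the product end of the path. The blind forecast of 2.00 Å for O8-C1 at the transition state is 0.06 Å longer than the calculated value. On the bromine side, C1-Br2 at 1.98 Å at the path's start stands beside C1-Br2 measuring 2.65 Å at the saddle point. The forecast of 2.36 Å for C1-Br2 is 0.29 Å shorter than the calculated value. The potential stands in for ωB97M-V/def2-TZVPD.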